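`FC(F)(F)[C:9]1=[CH:3][C@@H:7](C2CC2)[O:6]1>>FC(F)(F)[C:9](/[CH:3]=[CH:7]/C1CC1)=[O:6]`

`CC(=O)[C@H:7]1[CH:3]=[C:9](C(F)(F)F)[O:6]1>>CC(=O)/[CH:7]=[CH:3]/[C:9](C(F)(F)F)=[O:6]`

As drawn, from left to right, either reaction is a four-electron ring opening of a 2H-oxete.

One change separates the two drawings: the group on C7 is a cyclopropyl ring in the cyclopropyl member and an acetyl group in the acetyl member. Each reactant is a four-membered ring of one oxygen and three carbons, with one carbon-carbon double bond inside it. Going round the ring: O6, C7, C3, C9, then back to O6. C9 carries the trifluoromethyl group, C3 carries one hydrogen, and C7 carries one hydrogen plus the varied group. The bond changes are the same in both reactions. O6-C7 breaks, and this opens the ring. O6-C9 rises to a double bond, C3-C7 rises to a double bond, and C9-C3 drops to a single bond. The varied group therefore sits directly on a reacting atom: C7 is bonded to O6 in the reactant and is an end of the new alkene in the product. Both products are open chains with a trifluoromethyl ketone at C9 and a trans double bond between C3 and C7. In the cyclopropyl member, C7 of the product bears the cyclopropyl ring. In the acetyl member, C7 bears the acetyl group, which makes the product a chain with two ketone groups.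

One set of geometries, from B3LYP-D3(BJ)/def2-SVP, serves both levels; every barrier below is an electronic energy in the gas phase; the two barriers have the same kind of zero: the reactant at its lowest located minimum; gaps of 1.0 kcal/mol or less are left uncalled.

The cyclopropyl member comes to a barrier of 22.4 kcal/mol at M06-2X/def2-TZVP, the acetyl member to one of 32.2 kcal/mol: the two lie 9.8 kcal/mol apart, and the cyclopropyl member has the lower barrier.

The cyclopropyl member's barrier stands at 20.4 kcal/mol and the acetyl member's at 29.2 kcal/mol at ωB97M-V/def2-TZVP; the cyclopropyl member's is the lower by 8.8 kcal/mol.

The cyclopropyl member's barrier moves by -2.0 kcal/mol from M06-2X/def2-TZVP to ωB97M-V/def2-TZVP, the acetyl member's by -3.0 kcal/mol; taken as the acetyl member's barrier less the cyclopropyl member's, the gap is +9.8 kcal/mol at M06-2X/def2-TZVP and +8.8 kcal/mol at ωB97M-V/def2-TZVP, a move of 1.0 kcal/mol.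

Over 367 counted pairs, made of 263 reactions of this class, the sizes of the moves have these medians: 2.6 kcal/mol for a barrier, 0.2 kcal/mol for a gap; for eight of ten gaps the move is 0.4 kcal/mol or less; where the gap is called at M06-2X/def2-TZVP, in 295 pairs, the order holds at ωB97M-V/def2-TZVP in 287, turns in none and is too close to call in 8; the count takes in this pair too.

With a further pair of the class in view, the gap at ωB97M-V/def2-TZVP is estimated as the gap at M06-2X/def2-TZVP, plus or minus 0.4 kcal/mol in eight cases of ten; against a gap's 0.2 kcal/mol, a barrier's own median move is 2.6 kcal/mol: twice as much or more; these numbers are on the change of level alone, not on how true either level is.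

The gap of this pair moves by 1.0 kcal/mol, which lies beyond the 0.4 kcal/mol that covers eight cases of ten; the order of the two holds, with the cyclopropyl member the lower at M06-2X/def2-TZVP as at ωB97M-V/def2-TZVP.

How often such an estimate holds was counted on some computed cases of the class; for further cases it may hold less often.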